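Reacting atoms and what sits on them, as drawn: `[BH3-:8][NH3+:4].Fc1c(F)c(F)c([C:5](C2CC2)=[O:7])c(F)c1F>>[BH2:8][NH2:4].Fc1c(F)c(F)c([C@H:5](C2CC2)[OH:7])c(F)c1F`. As drawn, from left to right, this step is a transfer of two hydrogens from an amine borane to a carbonyl group.

The amine borane `[BH3-:8][NH3+:4]` holds two heavy atoms, B8 and N4, joined by a single bond, with a formal minus on B8 and a formal plus on N4. Each of them carries three hydrogens. The two that take part are H8 on B8 and H4 on N4; the other four stay where they are. The ketone `[O:7]=[C:5](c1c(F)c(F)c(F)c(F)c1F)C1CC1` has its carbonyl carbon C5 double-bonded to O7, and O7 has no other neighbour. C5 carries two further groups: a cyclopropyl group, a three-membered ring joined through one of its carbons, and a pentafluorophenyl group, a six-membered carbon ring with fluorine on all five remaining positions, including both positions next to the attachment. Neither ring holds a reacting atom, and both pass through the step intact as drawn, as do all five carbon-fluorine bonds.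

Two bonds form, H4-O7 on the oxygen and H8-C5 on the carbon. Two break, H4-N4 and B8-H8. C5-O7 drops to a single bond. New on the organic side are a hydroxyl group at O7 and a hydrogen at C5, which now bears four different groups and is drawn in one configuration: the secondary alcohol `O[C@H](c1c(F)c(F)c(F)c(F)c1F)C1CC1`. The other product is `[BH2:8][NH2:4]`, with two hydrogens on each of B8 and N4 and the formal charges gone.

Counted from the complex of the two partners: electronic energies, gas phase, geometries from B3LYP-D3(BJ)/def2-SVP throughout. Counted from the separated molecules this step's barrier at B3LYP-D3(BJ)/def2-SVP is 0.9 kcal/mol: the two first bind to a complex 14.7 kcal/mol below them, and it is from that complex that the climb to the saddle point starts; so the barriers here count from it. Keep basis-set superposition in mind: with a double-zeta basis, partners that sit close use each other's basis functions, so the complex and the saddle point both come out a few kcal/mol too low relative to the separated molecules. This step's barrier reads 15.6 kcal/mol at B3LYP-D3(BJ)/def2-SVP and 17.4 kcal/mol at B3LYP-D3(BJ)/def2-TZVP, a move by +1.8 kcal/mol. Its class, 155 steps computed alike, has a median of +1.4 kcal/mol for that change, with eight of ten from +0.7 kcal/mol to +1.9 kcal/mol: this step lies inside that span. A next step of this class computed alike: its barrier at B3LYP-D3(BJ)/def2-SVP plus the class's median, give or take 0.7 kcal/mol, is what to expect at B3LYP-D3(BJ)/def2-TZVP: it held in eight of ten or more of these steps. For this step the sum is 17.0 kcal/mol and the barrier at B3LYP-D3(BJ)/def2-TZVP 17.4 kcal/mol: 0.4 kcal/mol apart, within the allowance; with nothing added the two barriers lie 1.8 kcal/mol apart; this step is one of the 155 steps counted.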